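How high is the barrier for the step `n1c(n(c2cc(ccc12)OC)C)COc1ccc(cc1)C[CH:7][S:2]C.C(OC)(=O)[CH:5]=[CH2:4]>>[S:2](C)[C@@H:7]([CH2:4][CH:5]C(OC)=O)Cc1ccc(OCc2n(C)c3cc(OC)ccc3n2)cc1`, and how long is C7-C4 at the transition state?

The forecaster thought of C7 as a secondary radical that carries sulfur. It reasoned that the sulfur lone pair would stabilise the radical and would also make it more nucleophilic. The forecaster expected a polar match with the acrylate, whose acceptor orbital should be concentrated at C4. The transition state should gain from partial charge transfer toward the ester.

The step is an attack of a carbon radical on an alkene bearing an acceptor group.

Before we come to any energy, let us read the drawing together. C7 bears S2 and a methylene group, C4 is the terminal carbon of the acrylate, and C5 bears the ester group. C7-C4 is the new bond, C4-C5 becomes a single bond, and the product carries its radical centre at C5.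

Now to the height of the barrier. The forecaster reasoned from the barrier of a plain alkyl radical adding to an acrylate. Sulfur stabilisation should add to that. It argued that the large aromatic substrate would hold the acrylate in contact. Some of that binding should be lost at the oriented transition state, and that loss would add to the barrier as well. The forecaster concluded with one value for the barrier.

For the length, the forecaster reasoned that a carbon-carbon sigma bond forming at the expense of a pi bond would place the transition state early. It judged that C7-C4 should remain long there. The forecaster concluded with one value for that length too.

Now for the calculated side. From here on, gas-phase electronic energy is meant, measured from the two partners' complex. The neural network potential OrbMol v2 supplied both energies and geometries.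

For this addition the calculation arrives at a barrier that comes to 9.7 kcal/mol. The blind guess of 9.0 kcal/mol for the barrier lies 0.7 kcal/mol under the calculated value. Across the step as a whole there is a reaction energy that comes to -16.9 kcal/mol between the path's two minima. One arrangement and conformer of the partners was followed, and a lower one is not ruled out.

Turning to the geometry, the carbon-carbon bond of the acrylate shows a C4-C5 separation of 1.33 Å at the start of the path, then C4-C5 measuring 1.36 Å in the transition state, then C4-C5 measuring 1.49 Å at the end of the path. Around the sulfur, the three structures give C7-S2 at 1.71 Å at the reactant end, then C7-S2 measuring 1.74 Å at the saddle, then C7-S2 measuring 1.82 Å at the end of the path. The new bond shows C7-C4 measuring 1.55 Å at the end of the path, and the saddle point has a C7-C4 length of 2.23 Å in the transition state. The forecast of 2.30 Å for C7-C4 is 0.07 Å longer than the calculated value. The potential was built to copy ωB97M-V in def2-TZVPD.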